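In `C(CN1C(=O)CCC1)CN1CCN(c2cccc[c:2]2[O-:9])CC1.c1cc(ccc1[CH2:4][Br:7])F>>c1ccc[c:2]([O:9][CH2:4]c2ccc(F)cc2)c1N1CCN(CC1)CCCN1CCCC1=O.[Br-:7]` I have two changes to make: O9-C4 forms and C4-Br7 breaks. The drawing shows a substitution of halide by an aryloxide. Now I read the groups around those atoms. O9 carries the negative charge and sits on C2, a carbon of an aryl ring. The ring carbon beside it bears a nitrogen of a six-membered ring with two nitrogens. The other nitrogen of that ring carries a three-carbon chain, and the chain ends at the nitrogen of a five-membered ring with a carbonyl group. C4 is a methylene carbon. It holds Br7 and a benzene ring with fluorine in the para position. The negative charge sits on O9 in the reactants and on Br7 in the products.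

What lengths do I have for comparison? I take C4-Br7 at 2.00 Å at the path's start and O9-C4 at 1.44 Å at the product end. How long are the two reacting bonds at the saddle point? The saddle point shows lengths of 2.15 Å for O9-C4 and 2.41 Å for C4-Br7 at the transition state.

I need one convention now: Wiberg bond orders and charges come from GFN2-xTB. What are the bond orders in this same picture? I read a bond order of 0.25 for O9-C4 in the transition structure beside a bond order of 0.49 for C4-Br7. O9 is also bonded to C2, so I check that bond too. There I find a bond order of 1.31 for C2-O9.

Which partner gives electrons? The substrate has given up charge at the saddle point, and the fluorobenzyl bromide has taken up charge at the saddle point.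

One question remains: how high is this saddle point? A neural network potential named OrbMol v2 supplied the energies and geometries. Barriers start from the two partners' complex, as gas-phase free energy (1 atm, 298 K, low modes after Grimme), save where noted. For this step I get an 8.5 kcal/mol barrier. The path began from one starting conformer. The potential imitates ωB97M-V/def2-TZVPD.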